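The trifluoroacetyl member: `C/[N:5]=[N+:7](\C)[N-:6]C(=O)C(F)(F)F.Cl[C:1]#[CH:4]>>C[N:5]1[N:7](C)[N:6](C(=O)C(F)(F)F)[C:1](Cl)=[CH:4]1`. The 2-fluorophenyl member: `C/[N:5]=[N+:7](\C)[N-:6]c1ccccc1F.Cl[C:1]#[CH:4]>>C[N:5]1[N:7](C)[N:6](c2ccccc2F)[C:1](Cl)=[CH:4]1`.

The two reactions shown share their class: either one, taken from left to right as drawn, is a 1,3-dipolar cycloaddition of an azimine to an alkyne.

One group is changed between the two structures: N6 carries a trifluoroacetyl group in the trifluoroacetyl member and a 2-fluorophenyl group in the 2-fluorophenyl member. In the trifluoroacetyl member, N6 is bonded to the carbonyl carbon, which also bears the trifluoromethyl group. In the 2-fluorophenyl member, N6 is bonded to a carbon of the benzene ring, and the fluorine stands on the ring carbon next to it.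

The left-hand side of each reaction has two separate molecules. One is the azimine, an open chain of three nitrogens in the order N5, N7, N6. It has a double bond between N5 and N7, a methyl group on each of these two atoms, a formal positive charge on N7 and a formal negative charge on N6. The other is chloroacetylene, with chlorine on C1, hydrogen on C4 and a triple bond between them.

The right-hand side has one molecule, built on a five-membered ring of N5, N7, N6, C1 and C4. Two bonds form, N5-C4 and N6-C1. N5-N7 drops to a single bond, and C4-C1 drops from a triple to a double bond. No bond between labelled atoms is gone; the formal charges on N7 and N6 are. The changed group sits directly on N6, an atom that takes a new bond: on the left-hand side at the negatively charged end of the chain, on the right-hand side on a ring atom between N7 and C1.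

Structures are not part of the comparison: reactants and products are those optimised at B3LYP-D3(BJ)/def2-SVP for both levels; reaction energies are ranked with their signs, the more negative being the lower, and not ranked at 1.0 kcal/mol or less apart; neither the kind of energy nor the medium changes: each number is an electronic reaction energy in the gas phase; right-hand side less left-hand side, taken between the separate, relaxed molecules of the two sides: that is either member's reaction energy.

At M06-2X/def2-TZVP, -59.7 kcal/mol is computed as the reaction energy of the trifluoroacetyl member, -58.0 kcal/mol as that of the 2-fluorophenyl member; the two differ by 1.7 kcal/mol, with the trifluoroacetyl member the lower.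

At ωB97M-V/def2-TZVP the trifluoroacetyl member shows a reaction energy of -63.2 kcal/mol, the 2-fluorophenyl member one of -61.3 kcal/mol; the trifluoroacetyl member's reaction energy is the lower of the two, by 1.9 kcal/mol.

Run the 2-fluorophenyl member's reaction forwards and the trifluoroacetyl member's backwards, on paper: the energy of that exchange is the 2-fluorophenyl member's reaction energy less the trifluoroacetyl member's.

The trifluoroacetyl member's reaction energy shifts by -3.5 kcal/mol between M06-2X/def2-TZVP and ωB97M-V/def2-TZVP; the 2-fluorophenyl member's shifts by -3.3 kcal/mol; the difference was +1.7 kcal/mol and becomes +1.9 kcal/mol: a change of 0.2 kcal/mol.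

For 590 counted pairs from 390 reactions of the class, signs aside, the median is 2.8 kcal/mol for a reaction energy's shift and 0.3 kcal/mol for a difference's change, and 0.7 kcal/mol bounds the change in eight pairs out of ten; a lower member is named at M06-2X/def2-TZVP in 488 pairs; at ωB97M-V/def2-TZVP that member stays lower in 459, gives way in none, and the call is too close in 29; this pair was itself counted for the class.

If a pair is a new one of this class, take the difference as it stands at M06-2X/def2-TZVP and use that value at ωB97M-V/def2-TZVP: eight pairs out of ten stay within 0.7 kcal/mol; the ranking is kept in 459 of 488 ranked pairs; one reaction energy alone shifts by 2.8 kcal/mol in the median, at least double the 0.3 kcal/mol of a difference; what is measured is the change of level, not the error of either level.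

The rule, applied to this pair, misses by 0.2 kcal/mol, within the 0.7 kcal/mol allowed; the trifluoroacetyl member stays the lower member, at M06-2X/def2-TZVP and at ωB97M-V/def2-TZVP.

How often such an estimate holds was counted on some computed cases of the class; for further cases it may hold less often.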